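Take the ring of six reacting atoms in `C[c:2]1o[c:4](C)[cH:3][cH:1]1.CC(=O)OC[CH:6]=[O:9]>>CC(=O)OC[C@@H:6]1[C@:2]2(C)O[C@@:4](C)([CH:3]=[CH:1]2)[O:9]1`: C2, C1, C3, C4, O9 and C6. The step drawn here, read from left to right, is a hetero-Diels-Alder reaction of a diene with a heterodienophile. The dimethylfuran carries a methyl group on C2 and on C4, the two carbons bonded to the ring oxygen. The other molecule brings an aldehyde, C6 and O9, with an acetoxymethyl group on C6. Two bonds form: C2-C6 and C4-O9. In the drawn product C6-O9 drops to a single bond, C2-C1 and C3-C4 drop to single bonds, and C1-C3 rises to a double bond. The transition state here is exo, with acetoxymethyl as the reference group.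

Before I plan anything around this step, I want its barrier. But one saddle point can be quoted as several numbers. Which kind of energy is being quoted? From what starting point is it counted?

Start with the plain number. For what comes, unless the sentence names something else, read every energy as electronic energy at ωB97M-V/def2-TZVP on geometries from B3LYP-D3(BJ)/def2-SVP in the gas phase and every barrier as measured from the separated molecules. The calculation gives a 22.0 kcal/mol barrier in electronic energy above the separated molecules at ωB97M-V/def2-TZVP//B3LYP-D3(BJ)/def2-SVP in the gas phase for this step.

Zero-point energy is the vibrational energy that every molecule keeps even in its lowest state. Including it, the step has a 23.8 kcal/mol barrier in electronic energy with zero-point energy above the separated molecules at ωB97M-V/def2-TZVP//B3LYP-D3(BJ)/def2-SVP in the gas phase. Next on the ladder comes a 23.0 kcal/mol barrier in enthalpy above the separated molecules at ωB97M-V/def2-TZVP//B3LYP-D3(BJ)/def2-SVP in the gas phase. The saddle point then carries a 36.6 kcal/mol barrier in free energy (harmonic, 1 atm) above the separated molecules at ωB97M-V/def2-TZVP//B3LYP-D3(BJ)/def2-SVP in the gas phase. The treatment of the low modes is a further choice, and it leads to a 37.7 kcal/mol barrier in free energy (low modes after Grimme, 1 atm) above the separated molecules at ωB97M-V/def2-TZVP//B3LYP-D3(BJ)/def2-SVP in the gas phase. The standard state is another choice, which gives a 34.7 kcal/mol barrier in free energy (harmonic, 1 M) above the separated molecules at ωB97M-V/def2-TZVP//B3LYP-D3(BJ)/def2-SVP in the gas phase. With both choices made, the step has a 35.8 kcal/mol barrier in free energy (low modes after Grimme, 1 M) above the separated molecules at ωB97M-V/def2-TZVP//B3LYP-D3(BJ)/def2-SVP in the gas phase.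

All of these start from the separated molecules. The two partners also form a complex at the reactant end of the path, and that minimum is a starting point of its own. Counted from there, the step shows a 25.8 kcal/mol barrier in electronic energy above the complex of the two partners at ωB97M-V/def2-TZVP//B3LYP-D3(BJ)/def2-SVP in the gas phase. The same complex gives a 30.0 kcal/mol barrier in free energy (harmonic, 1 atm) above the complex of the two partners at ωB97M-V/def2-TZVP//B3LYP-D3(BJ)/def2-SVP in the gas phase. How far apart do the two zeros lie? Counted from the complex of the two partners the barrier in electronic energy at B3LYP-D3(BJ)/def2-SVP in the gas phase is 7.5 kcal/mol higher than counted from the separated molecules. The depth of the complex is no sharp number here: in a double-zeta basis close partners borrow each other's basis functions, and that lowers both the complex and the transition state by a few kcal/mol against the separated molecules.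

The path closes on a 1.2 kcal/mol reaction energy in electronic energy between the minima at the two ends of the path at ωB97M-V/def2-TZVP//B3LYP-D3(BJ)/def2-SVP in the gas phase. The same path shows a 10.3 kcal/mol reaction energy in electronic energy between the minima at the two ends of the path at B3LYP-D3(BJ)/def2-SVP in the gas phase.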